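Reading `CN(C)C(=O)[C:2]1=[CH:8]CCC[C@H:5]1[N:1]=[N+:4]=[N-:6]>>CN(C)C(=O)[C:2]1=[CH:5]CCC[C@@H:8]1[N:6]=[N+:4]=[N-:1]`, the bond to make is N6-C8 and the bond to break is N1-C5. On the left, the azide is bound to C5 through N1, and N6 is its free end, with the formal negative charge. On the right, N6 is the atom bound to the ring, now at C8, and N1 is the free end with that charge. N4 sits between them on both sides and carries the formal positive charge. In the ring, C5-C2 rises to a double bond and C2-C8 drops to a single bond. C2 keeps the dimethylamide group throughout, and the three methylene carbons of the six-membered ring take no part in the drawn changes.

As drawn, from left to right, this step is a [3,3]-sigmatropic shift of an allylic azide (Winstein rearrangement). The two sides of this step are mirror images of one molecule, which a drawing without stereo marks does not show: the step is degenerate.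

The saddle point and the minima on both sides were optimised at B3LYP-D3(BJ)/def2-SVP; every other level in these notes is a single point on those geometries. Note to self: all of this concerns these levels and this saddle point, nothing wider. How high is the barrier at the level of the optimisation? What do the two other levels give for the same structures? And how far does each of those numbers lie from the first one? Barriers are counted from the reactant at its lowest located minimum; unless something else is named they are given in electronic energy, in the gas phase, at B3LYP-D3(BJ)/def2-SVP.

The saddle point of this step comes out at a 26.3 kcal/mol barrier in electronic energy above the reactant at its lowest located minimum at B3LYP-D3(BJ)/def2-SVP in the gas phase. Single-point energies on those geometries then give a 32.9 kcal/mol barrier in electronic energy above the reactant at its lowest located minimum at ωB97X-D/def2-SVP//B3LYP-D3(BJ)/def2-SVP in the gas phase. The remaining level gives a 31.1 kcal/mol barrier in electronic energy above the reactant at its lowest located minimum at ωB97X-D/def2-TZVP//B3LYP-D3(BJ)/def2-SVP in the gas phase.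

Now the energy between the two sides of the arrow. The calculation has a reaction energy of 0.0 kcal/mol in electronic energy between the separate, relaxed molecules of the two sides at B3LYP-D3(BJ)/def2-SVP in the gas phase. Next comes a reaction energy of 0.0 kcal/mol in electronic energy between the separate, relaxed molecules of the two sides at ωB97X-D/def2-SVP//B3LYP-D3(BJ)/def2-SVP in the gas phase. Last comes a reaction energy of 0.0 kcal/mol in electronic energy between the separate, relaxed molecules of the two sides at ωB97X-D/def2-TZVP//B3LYP-D3(BJ)/def2-SVP in the gas phase.

Now the shifts, each against the level of the optimisation and in the same order of levels. In electronic energy in the gas phase, the change from B3LYP-D3(BJ)/def2-SVP to ωB97X-D/def2-SVP//B3LYP-D3(BJ)/def2-SVP raises the barrier, counted from the reactant at its lowest located minimum, by 6.6 kcal/mol. In electronic energy in the gas phase, the change from B3LYP-D3(BJ)/def2-SVP to ωB97X-D/def2-TZVP//B3LYP-D3(BJ)/def2-SVP raises the barrier, counted from the reactant at its lowest located minimum, by 4.8 kcal/mol.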